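How close do the two ends of this open chain stand at the saddle point of its ring closure, and how much of the rebonding has happened there? The step as drawn is `C/[N:8]=[CH:2]/[N-:6][N+:7]#[C:3]c1cccc([N+](=O)[O-])c1>>C[n:8]1[cH:2][n:6][n:7][c:3]1-c1cccc([N+](=O)[O-])c1`. As drawn, from left to right, this step is a ring closure of an N-imidoyl nitrile imine to a 4H-1,2,4-triazole. Reading the left side from the methyl group, N8 carries that methyl group and is double-bonded to C2, which bears one hydrogen. C2 is joined to N6, which holds the formal negative charge, and N6 is joined to N7, which holds the formal positive charge. N7 is triply bonded to C3, the carbon that bears the nitrophenyl ring, whose nitro group stands meta to the point of attachment. The right side shows a five-membered ring with three nitrogen atoms, one of them bearing the methyl group. Comparing the two drawings, one bond forms, C3-N8, and no bond breaks. Other bonds of the chain are redrawn: C2-N8 drops to a single bond, N6-C2 rises to a double bond, and C3-N7, drawn triple on the left, is drawn double on the right.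

Three questions are open. How far apart are C3 and N8 at the saddle point? Has the new bond begun to take shape there? Does charge move at the two atoms that meet? The optimised saddle point has C3-N8 measuring 2.47 Å at the transition state, against C3-N8 measuring 1.38 Å at the product end of the path. Bond orders are Wiberg bond orders in the IAO basis and charges are IAO charges. In these terms the forming bond carries a bond order of 0.18 for C3-N8 at the transition state, and C3-N8 has made 11% of its change in bond order. Along the chain, the same structure has a bond order of 1.17 for N6-C2, a bond order of 2.20 for C3-N7 and a bond order of 1.75 for C2-N8. For the carbon end, the calculation places C3 with a charge of 0.08 e at the reactant end of the path beside C3 with a charge of 0.14 e at the transition state. For the nitrogen end, it places N8 with a charge of -0.34 e at the reactant end of the path beside N8 with a charge of -0.33 e at the transition state.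

Where between the two ends of the path does this structure lie? The saddle point is early, and along the path the bonds change in one stage. How high is the climb to it? Energies are given in electronic energy at B3LYP-D3(BJ)/def2-SVP in the gas phase and a barrier is counted from the minimum at the reactant end of the path, unless something else is named. In the calculation, with the saddle point and the minima on both sides kept as optimised at B3LYP-D3(BJ)/def2-SVP, the barrier in electronic energy above the minimum at the reactant end of the path in the gas phase comes to 5.4 kcal/mol at B3LYP-D3(BJ)/def2-SVP, 5.4 kcal/mol at B3LYP-D3(BJ)/def2-TZVP, 5.9 kcal/mol at M06-2X/6-311+G(d,p) and 5.6 kcal/mol at PBE0-D3(BJ)/def2-SVP. Does a change of medium move the climb? In the computed comparison, at B3LYP-D3(BJ)/def2-SVP, in electronic energy, the SMD (solvation model based on density) continuum model of acetonitrile in place of the gas phase moves the barrier, counted from the reactant at its lowest located minimum, by 0.6 kcal/mol: the two values count as about the same. Where does the step end? The ring closure comes out with a reaction energy that comes to -54.4 kcal/mol in electronic energy between the minima at the two ends of the path at B3LYP-D3(BJ)/def2-SVP in the gas phase. On the same geometries the more reliable ωB97M-V/def2-TZVP gives this step a reaction energy of -62.8 kcal/mol.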